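Notes to self on what "the barrier" means for this cycloaddition. The partners are `CO[c:3]1[cH:5][cH:9]o[cH:1]1` and `COC[CH:2]=[O:7]`. In the furan, C1 and C9 are the two ring carbons next to the ring oxygen. C3 carries a methoxy group and is joined to C1; C5 carries only hydrogen and is joined to C9. In the aldehyde, C2 is bonded to O7, to one hydrogen and to a methoxymethyl group. Two bonds form, C9-C2 and C1-O7, and the product is `COC[C@H:2]1[C@H:9]2O[C@H:1]([C:3](OC)=[CH:5]2)[O:7]1`. At the transition state the reacting atoms make a ring of six, and the path treated is the exo one.

The forecaster reasoned that the methoxy group should enrich the furan and ease the climb. It also reasoned that an uncatalysed carbonyl should be a poor partner, and that the furan would have to give up its cyclic stabilisation. For the reaction energy the forecaster argued that two new sigma bonds would be paid for with two pi bonds and that same stabilisation. It concluded that the step should release only a little energy.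

Convention before any number: what follows is electronic energy at ωB97M-V/def2-TZVP on geometries from B3LYP-D3(BJ)/def2-SVP in the gas phase wherever nothing else is named, with each barrier counted from the separated molecules. The saddle point then stands at a barrier of 23.0 kcal/mol in electronic energy above the separated molecules at ωB97M-V/def2-TZVP//B3LYP-D3(BJ)/def2-SVP in the gas phase. The blind forecast of 26.0 kcal/mol for the barrier in electronic energy above the separated molecules at ωB97M-V/def2-TZVP//B3LYP-D3(BJ)/def2-SVP in the gas phase lies 3.0 kcal/mol over the calculated value. Across the whole step the calculation finds a reaction energy in electronic energy between the separate, relaxed molecules of the two sides at ωB97M-V/def2-TZVP//B3LYP-D3(BJ)/def2-SVP in the gas phase that comes to -7.1 kcal/mol. On that energy balance, the blind forecast of -5.0 kcal/mol for the reaction energy in electronic energy between the separate, relaxed molecules of the two sides at ωB97M-V/def2-TZVP//B3LYP-D3(BJ)/def2-SVP in the gas phase lies 2.1 kcal/mol over the calculated value.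

Now the kinds of energy, one at a time. Including zero-point energy there is a barrier of 24.9 kcal/mol in electronic energy with zero-point energy above the separated molecules at ωB97M-V/def2-TZVP//B3LYP-D3(BJ)/def2-SVP in the gas phase. The next kind shows a barrier of 24.2 kcal/mol in enthalpy above the separated molecules at ωB97M-V/def2-TZVP//B3LYP-D3(BJ)/def2-SVP in the gas phase. With the entropy term in, I note a barrier of 37.7 kcal/mol in free energy (harmonic, 1 atm) above the separated molecules at ωB97M-V/def2-TZVP//B3LYP-D3(BJ)/def2-SVP in the gas phase. The low-mode treatment after Grimme places each vibration's entropy between that of a harmonic oscillator and that of a free rotor, closer to the rotor the softer the vibration, while zero-point energy and enthalpy stay harmonic. With it comes a barrier of 38.6 kcal/mol in free energy (low modes after Grimme, 1 atm) above the separated molecules at ωB97M-V/def2-TZVP//B3LYP-D3(BJ)/def2-SVP in the gas phase. Changing the standard state leaves a barrier of 36.7 kcal/mol in free energy (low modes after Grimme, 1 M) above the separated molecules at ωB97M-V/def2-TZVP//B3LYP-D3(BJ)/def2-SVP in the gas phase.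

The other thing to fix is the starting point of the count. The two partners form a complex on the way in, and from there the same saddle point has a barrier of 27.4 kcal/mol in electronic energy above the complex of the two partners at ωB97M-V/def2-TZVP//B3LYP-D3(BJ)/def2-SVP in the gas phase. From the complex, in the low-mode free energy, it is a barrier of 30.6 kcal/mol in free energy (low modes after Grimme, 1 M) above the complex of the two partners at ωB97M-V/def2-TZVP//B3LYP-D3(BJ)/def2-SVP in the gas phase. At the level of the geometries, counted from the complex of the two partners the barrier in electronic energy at B3LYP-D3(BJ)/def2-SVP in the gas phase is 5.7 kcal/mol higher than counted from the separated molecules. Keep basis-set superposition in mind: with a double-zeta basis, partners that sit close use each other's basis functions, so the complex and the saddle point both come out a few kcal/mol too low relative to the separated molecules.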